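`C[C:7]1=[C:3](c2cccc([N+](=O)[O-])c2)[CH2:1]O[CH2:6]1`

Let us put the molecule on the board and read it before anything else. The ring of the reactant has five members, and one of them is an oxygen. That oxygen is bonded to C1 and to C6, and each of these two carbons is a methylene carbon. C1 carries H1 and C6 carries H6, the two hydrogens we shall watch. C1 is bonded to C3, C6 is bonded to C7, and C3 and C7 share the double bond of the ring. So each methylene carbon stands next to one end of that double bond. C7 bears a methyl group. C3 bears a phenyl ring, and that phenyl ring has a nitro group in the meta position to the bond from C3.

Here is the step as drawn: `C[C:7]1=[C:3](c2cccc([N+](=O)[O-])c2)[CH2:1]O[CH2:6]1>>C[c:7]1[c:3](-c2cccc([N+](=O)[O-])c2)[cH:1]o[cH:6]1.[H][H]`. As drawn, from left to right, this step is a loss of dihydrogen from a five-membered ring (a 1,4-elimination across the ring). Reading the two sides, H1-C1 and C6-H6 break and H1-H6 forms. C1-C3 and C7-C6 gain double-bond character, and C3-C7 drops to a single bond. Two things are open, and we take them up as we walk along the path: the place of the transition state, and the order in which the two carbon-hydrogen bonds change.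

Two conventions come with the walk. Unless something else is named, an energy here is an electronic energy at B3LYP-D3(BJ)/def2-SVP in the gas phase, and a barrier is counted from the minimum at the reactant end of the path. By bond order is meant the Wiberg bond order in the IAO basis, by charge the IAO charge.

We begin with H1 and H6 on their carbons: at 1% of the stretch of the path in which the bonds change the electronic energy at B3LYP-D3(BJ)/def2-SVP in the gas phase is 21.8 kcal/mol above the minimum at the reactant end of the path, with H1-H6 at 1.66 Å (bond order 0.04), H1-C1 at 1.16 Å (0.87), C6-H6 at 1.17 Å (0.86).

Where on the path does the transition state lie? The transition state comes at 37% of the stretch of the path in which the bonds change. Judged by how far the bond changes have come, the transition state is central. The climb to that saddle point comes out in the calculation as a 51.1 kcal/mol barrier in electronic energy above the minimum at the reactant end of the path at B3LYP-D3(BJ)/def2-SVP in the gas phase. Beside it stands a 54.1 kcal/mol barrier in electronic energy above the minimum at the reactant end of the path at ωB97M-V/def2-TZVP//B3LYP-D3(BJ)/def2-SVP in the gas phase.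

Do H1-C1 and C6-H6 change together, or one after the other? Along the path C6-H6 and H1-C1 change together. And how do the two compare at the saddle point? At the transition state, C6-H6 and H1-C1 are about equally far along. The path has a single stage.

Now we turn to H1-H6, the new bond, with H1-C1 and C6-H6 beside it: at 97% of the stretch of the path in which the bonds change the electronic energy at B3LYP-D3(BJ)/def2-SVP in the gas phase is 24.3 kcal/mol above the minimum at the reactant end of the path, with H1-H6 at 0.77 Å (bond order 0.93), H1-C1 at 2.12 Å (0.05), C6-H6 at 2.13 Å (0.04). At 97% of that stretch the path is not yet at its end: the energy there lies 11.3 kcal/mol above the minimum at the product end of the path. For the step as a whole the calculation gives a reaction energy in electronic energy between the minima at the two ends of the path at B3LYP-D3(BJ)/def2-SVP in the gas phase that comes to 13.0 kcal/mol.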